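`FC(F)(F)[C:6]#[N+:2][S-:8].N#CC/[N:1]=[CH:5]/c1ccccc1`

One group is changed, and one only: the group on N1 is cyanomethyl in one reaction and trifluoromethyl in the other. You draw the cyanomethyl reaction as `FC(F)(F)[C:6]#[N+:2][S-:8].N#CC/[N:1]=[CH:5]/c1ccccc1>>N#CC[N:1]1[C:6](C(F)(F)F)=[N:2][S:8][C@H:5]1c1ccccc1` and the trifluoromethyl reaction as `FC(F)(F)[C:6]#[N+:2][S-:8].FC(F)(F)/[N:1]=[CH:5]/c1ccccc1>>FC(F)(F)[C:6]1=[N:2][S:8][C@H:5](c2ccccc2)[N:1]1C(F)(F)F`. Both start from the same partner, `FC(F)(F)[C:6]#[N+:2][S-:8]`. That partner carries a trifluoromethyl group of its own on C6, common to both reactions and not part of the change.

What happens to these molecules? Two new bonds form, C6-N1 and S8-C5, and the product of the cyanomethyl reaction, `N#CC[N:1]1[C:6](C(F)(F)F)=[N:2][S:8][C@H:5]1c1ccccc1`, holds a five-membered ring. Where does the changed group sit? Directly on N1, an atom that gains a bond in this step.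

That leaves you with some open questions. What does the change do to the barrier? What does it do to each new bond at the transition state? And where does the step end?

Take the barrier to begin with. For all the energies that you meet from now on, the level is ωB97M-V/def2-TZVP//B3LYP-D3(BJ)/def2-SVP in the gas phase and the energies are given in electronic energy, unless something else is named; a barrier is counted from the separated molecules. On the barrier itself, going from the trifluoromethyl member to the cyanomethyl member lowers the barrier in electronic energy above the separated molecules at ωB97M-V/def2-TZVP//B3LYP-D3(BJ)/def2-SVP in the gas phase by 1.7 kcal/mol, from 2.4 kcal/mol to 0.7 kcal/mol.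

Now open up the two transition states. To follow the bonds, you need one definition: by bond order is meant the Wiberg bond order in the IAO basis, at B3LYP-D3(BJ)/def2-SVP. In the calculation, the transition state is early in both members.

Which bond do you look at to begin with? Take the one on the atom that carries the changed group, C6-N1. For this bond and its partner distance, read the comparison closely: the two members are about the same in the C6-N1 distance and the share of its change in bond order that C6-N1 has made, all at the transition state.

Then comes the other new bond, S8-C5. How long is it at the saddle point? S8-C5 at the transition state of the trifluoromethyl member, 2.87 Å, is shorter than that bond at the transition state of the cyanomethyl member, 3.02 Å. And how far has it come? The share of its change in bond order that S8-C5 has made at the transition state of the cyanomethyl member, 15%, is smaller than that at the transition state of the trifluoromethyl member, 21%.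

Where does the step end? The reaction energy in electronic energy between the separate, relaxed molecules of the two sides at ωB97M-V/def2-TZVP//B3LYP-D3(BJ)/def2-SVP in the gas phase for the trifluoromethyl member, -46.3 kcal/mol, is higher than that for the cyanomethyl member, -54.4 kcal/mol.

Does the barrier go along with the S8-C5 distance at the transition state?

In this pair the lower barrier in electronic energy above the separated molecules at ωB97M-V/def2-TZVP//B3LYP-D3(BJ)/def2-SVP in the gas phase goes with the longer S8-C5 distance at the transition state.

Now turn to the level of the geometry itself, and set its two barriers side by side: the barrier in electronic energy above the separated molecules at B3LYP-D3(BJ)/def2-SVP in the gas phase for the cyanomethyl member, -5.7 kcal/mol, is lower than that for the trifluoromethyl member, -3.0 kcal/mol.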